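In the step as drawn, `CC(C)(C)[C:5](=O)[O:9]/[CH:1]=[CH:6]\[CH:4]=[N:7]\C>>CC(C)(C)[C:5](=O)[N:7](C)/[CH:4]=[CH:6]\[CH:1]=[O:9]`, a tert-butyl group and a carbonyl oxygen sit on C5, and a methyl group sits on N7. As drawn, from left to right, this step is a 1,5-shift of an acyl group from oxygen to nitrogen. The left-hand molecule, `C/[N:7]=[CH:4]/[CH:6]=[CH:1]\[O:9][C:5](=O)C(C)(C)C`, is an enol ester and an imine at once: C5 is bonded to O9, O9 to C1, C1 is double-bonded to C6, C6 is singly bonded to C4, and C4 is double-bonded to N7. Three carbons lie between O9 and N7: C1, C6 and C4, each bearing one hydrogen. The right-hand molecule, `C[N:7](/[CH:4]=[CH:6]\[CH:1]=[O:9])[C:5](=O)C(C)(C)C`, is an amide with an aldehyde at the other end of its chain. N7-C5 is the new bond, and O9-C5 is lost. Along the chain, N7-C4 drops to a single bond, C4-C6 rises to a double bond, C6-C1 drops to a single bond, and C1-O9 rises to a double bond. On this side N7 has three carbon partners: the methyl carbon, C4 and C5. C1 is now the aldehyde carbon, with O9 as its carbonyl oxygen.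

All energies are electronic energies in the gas phase; both levels are run on one set of geometries, from B3LYP-D3(BJ)/def2-SVP; by reaction energy is meant the difference between the reactant and the product, each at its lowest located minimum. For this step the calculation gives a reaction energy of -4.4 kcal/mol at B3LYP-D3(BJ)/def2-SVP and of -1.3 kcal/mol at ωB97M-V/def2-TZVP: the reaction energy shifts by +3.1 kcal/mol. Within the class, over 156 counted steps, the median shift is +2.6 kcal/mol, with eight of ten between +0.7 kcal/mol and +3.4 kcal/mol; this step is among those counted and lies inside that span. On a further step of the class, the class's rule gives that step's reaction energy at ωB97M-V/def2-TZVP as the one at B3LYP-D3(BJ)/def2-SVP plus 2.6 kcal/mol, allowing 1.9 kcal/mol (how far that span reaches from its median); the margin tells how well the one level can stand in for the other in this class, not how accurate either is. On this step: -4.4 kcal/mol plus 2.6 kcal/mol gives -1.8 kcal/mol, where ωB97M-V/def2-TZVP gives -1.3 kcal/mol, 0.5 kcal/mol away, inside the margin.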